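`Cl[c:9]1o[cH:3][cH:7][cH:2]1.CC(=O)/[CH:6]=[CH:8]/Cl>>CC(=O)[C@@H:6]1[C@@H:3]2O[C@@:9](Cl)([CH:2]=[CH:7]2)[C@H:8]1Cl`

`CC[c:9]1o[cH:3][cH:7][cH:2]1.CC(=O)/[CH:6]=[CH:8]/Cl>>CC[C@@:9]12O[C@@H:3]([CH:7]=[CH:2]1)[C@H:6](C(C)=O)[C@H:8]2Cl`

Read from left to right, both reactions drawn here are of one class: each is a Diels-Alder reaction.

One thing differs between the two drawings: the substituent on C9 of the furan, a chlorine in the chloro member and an ethyl group in the ethyl member. Everything else is shared. The furan is a five-membered ring in which the ring oxygen stands between C9 and C3, with C2 and C7 completing the ring. Its partner is the same in both reactions: a ketone whose acetyl group sits on C6 of a trans double bond, with a chlorine on the other alkene carbon, C8. Two bonds form, C9-C8 and C3-C6, joining the furan carbons on either side of the oxygen to the two alkene carbons. C8-C6 drops to a single bond, C9-C2 and C7-C3 each drop to a single bond, and C2-C7 rises to a double bond. No atom leaves either molecule. C9 gains a bond, which puts the changed group directly on a reacting atom, and it stays there in the product. Each product is a six-membered carbon ring, C9, C8, C6, C3, C7 and C2, bridged across C9 and C3 by the ring oxygen.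

A gap is called only where it is larger than 1.0 kcal/mol; all barriers here are electronic energies in the gas phase; both members' barriers are counted from the separated molecules; one set of geometries, from B3LYP-D3(BJ)/def2-SVP, serves both levels.

At M06-2X/def2-TZVP the barrier is 20.7 kcal/mol for the chloro member and 19.0 kcal/mol for the ethyl member; between the two lies a gap of 1.7 kcal/mol, the ethyl member being the lower.

At ωB97M-V/def2-TZVP, the chloro member has a barrier of 19.8 kcal/mol and the ethyl member one of 18.2 kcal/mol; between the two lies a gap of 1.6 kcal/mol, the ethyl member being the lower.

Set against M06-2X/def2-TZVP, ωB97M-V/def2-TZVP moves the chloro member's barrier by -0.9 kcal/mol and the ethyl member's by -0.8 kcal/mol: the gap (the ethyl member's barrier less the chloro member's) goes from -1.7 kcal/mol to -1.6 kcal/mol and so moves by 0.1 kcal/mol.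

Taking the counted pairs of the class together, 3,577 pairs of 3,821 reactions, barriers move by 0.8 kcal/mol in the median, gaps by 0.2 kcal/mol, each taken without its sign; in eight of ten pairs the gap moves by 0.3 kcal/mol at most; 1,957 of the pairs have a gap that is called at M06-2X/def2-TZVP: at ωB97M-V/def2-TZVP the order is kept in 1,832 of these, turned round in none and too close to call in 125; this pair is one of those counted.

As for a further pair of this class, the gap at ωB97M-V/def2-TZVP is usually found within 0.3 kcal/mol of the gap at M06-2X/def2-TZVP; a single barrier is another matter: its median move, 0.8 kcal/mol, is at least twice the gap's, 0.2 kcal/mol; the 0.3 kcal/mol comes from the spread of the gaps' moves and holds nothing of the error of either level.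

Here the gap moves by 0.1 kcal/mol and so lies within the 0.3 kcal/mol that eight of ten keep; and the order stands: the lower barrier is the ethyl member's at M06-2X/def2-TZVP and at ωB97M-V/def2-TZVP.

How often such an estimate holds was counted on some computed cases of the class; for further cases it may hold less often.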